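Student: Given this step, `Clc1c(F)ccc(NC(N(CC[N:1]2CC[C@H](C2)NC(C)=O)[C@@H]2CC[C@@]3(C[C@@H]3C2)c2cc(ccc2)C#N)=O)c1.N(C)C(=O)[CH2:2][Cl:8]>>CNC(=O)[CH2:2][N@@+:1]1(CCN(C(=O)Nc2ccc(F)c(Cl)c2)[C@@H]2CC[C@]3(c4cccc(C#N)c4)C[C@@H]3C2)CC[C@@H](NC(C)=O)C1.[Cl-:8]`, how do I reason it through from the drawing?

Tutor: Look at the bonds that have to change. N1-C2 forms and C2-Cl8 breaks, and nothing else on the drawing changes its connections. The change drawn is a displacement of halide from an alkyl halide by a tertiary amine.

Now read what sits on those atoms. N1 is a ring atom of the substrate, bonded to three carbons: two in the ring and one in the two-carbon chain to the urea nitrogen. That ring has five members and bears the acetamido group on one of its carbons. C2 is the methylene carbon of the chloroacetamide, bonded to Cl8 and to the amide carbonyl carbon. In the product N1 carries four carbons and a formal positive charge, and Cl8 stands alone as chloride.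

The rest is for the calculation to answer, so let us ask one thing at a time. How long are the two bonds at the saddle point? Take the pictures side by side. The reactant side has C2-Cl8 at 1.79 Å at the reactant end. The transition state has lengths of 2.01 Å for N1-C2 and 2.32 Å for C2-Cl8 in the transition structure. The product side has N1-C2 of length 1.51 Å at the product end of the path.

Next comes the bonding in the middle picture, and here GFN2-xTB gave the Wiberg bond orders and the charges. What do those two contacts carry at the transition state? The computation shows N1-C2 with a bond order of 0.37 at the transition state and C2-Cl8 with a bond order of 0.50.

Which partner supplies the electrons? The substrate has given up charge at the transition state, and the chloroacetamide has taken up charge at the saddle point.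

Finally, how high is the step? Geometries and energies were obtained with a neural network potential named OrbMol v2. Here energies are gas-phase electronic energy, measured from the partners' complex, save where noted. This step comes out with a barrier of 41.4 kcal/mol. The path began from one initial conformer. The potential approximates ωB97M-V with def2-TZVPD.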